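`N#[C:2][CH:9]1[C-:1]=[NH+:8]N=[C:4]1O`

Start with the bonds. C1-C2 forms and C9-C2 breaks: that is the whole of what is made and what is lost as drawn. Look at the reactant, `N#[C:2][CH:9]1[C-:1]=[NH+:8]N=[C:4]1O`. It is a five-membered ring in which C9 carries a hydrogen and the cyano group through its carbon C2. Next to C9 stands C1, drawn with a negative formal charge, and C1 is double-bonded to N8, which bears a hydrogen and a positive formal charge. On the other side of C9 stands C4, the carbon with the hydroxy group.

What does the cyano group do? It leaves C9 and arrives at the neighbouring ring atom C1. The product is `N#[C:2][c:1]1[nH:8]n[c:4](O)[cH:9]1`, drawn without formal charges; C9 keeps its hydrogen and C1 now holds the cyano group.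

Which atoms take part at the saddle point? C1, C2 and C9, and there the reacting atoms form a ring of three atoms.

Now you need an energy, and a barrier always belongs to some level. A word on the convention comes before any number: what follows is electronic energy at B3LYP-D3(BJ)/def2-SVP in the gas phase wherever nothing else is named, with each barrier counted from the minimum at the reactant end of the path. The saddle point and the minima on both sides were optimised there, and the other levels are single points on those structures.

How high is the climb for the cyano group, and how does the number move with the level? For the geometry's own level, the calculation finds a barrier in electronic energy above the minimum at the reactant end of the path at B3LYP-D3(BJ)/def2-SVP in the gas phase that comes to 24.9 kcal/mol. Where does the path end? The same level has a reaction energy in electronic energy between the minima at the two ends of the path at B3LYP-D3(BJ)/def2-SVP in the gas phase that comes to -55.4 kcal/mol.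

Take the next level in turn. The single points yield a barrier in electronic energy above the minimum at the reactant end of the path at M06-2X/def2-TZVP//B3LYP-D3(BJ)/def2-SVP in the gas phase that comes to 26.6 kcal/mol. As for the shift, going from B3LYP-D3(BJ)/def2-SVP to M06-2X/def2-TZVP//B3LYP-D3(BJ)/def2-SVP, in electronic energy in the gas phase, raises the barrier, counted from the minimum at the reactant end of the path, by 1.7 kcal/mol. Beside that barrier stands a reaction energy in electronic energy between the minima at the two ends of the path at M06-2X/def2-TZVP//B3LYP-D3(BJ)/def2-SVP in the gas phase that comes to -52.6 kcal/mol.

What about the third level? Here the computed result is a barrier in electronic energy above the minimum at the reactant end of the path at ωB97M-V/def2-TZVP//B3LYP-D3(BJ)/def2-SVP in the gas phase that comes to 29.1 kcal/mol. With it comes a reaction energy in electronic energy between the minima at the two ends of the path at ωB97M-V/def2-TZVP//B3LYP-D3(BJ)/def2-SVP in the gas phase that comes to -49.9 kcal/mol. Set against the starting level, going from B3LYP-D3(BJ)/def2-SVP to ωB97M-V/def2-TZVP//B3LYP-D3(BJ)/def2-SVP, in electronic energy in the gas phase, raises the barrier, counted from the minimum at the reactant end of the path, by 4.2 kcal/mol.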